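`C[c:5]1[n:8][n:9][cH:6][n:2][n:7]1.C[CH:4]=[CH2:11]>>C[C@:5]12[N:8]=[N:9][C@H:6]([N:2]=[N:7]1)[CH2:11][C@@H:4]2C`

`C[c:5]1[n:8][n:9][cH:6][n:2][n:7]1.COC(=O)O[CH:4]=[CH2:11]>>COC(=O)O[C@@H:4]1[C@@:5]2(C)[N:8]=[N:9][C@H:6]([N:2]=[N:7]2)[CH2:11]1`

Each of the two reactions drawn here, read from left to right, is a Diels-Alder reaction of an azine with an alkene or allene.

Both the methyl member and the methoxycarbonyloxy member start from the same azine, a tetrazine: a six-membered ring of four nitrogens and two carbons. Its carbon C5 carries a methyl group and its carbon C6 a hydrogen. Each member brings an alkene with its double bond between C4 and C11, and C11 is a methylene end in both. The alkene bridges the ring across its two carbons: C5-C4 forms and C6-C11 forms, and as drawn nothing breaks. In the same step, C5-N7, C5-N8, N2-C6 and N9-C6 each drop to a single bond, N7-N2 and N8-N9 each rise to a double bond, and C4-C11 drops to a single bond.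

The one change is the group on C4, an atom that gains a bond. In the methyl member that group is a methyl, making the alkene propene. In the methoxycarbonyloxy member, an oxygen joins C4 to a carbonyl carbon, and that carbon bears a methoxy group. Each product is a bicycle with C5 and C6 as bridgeheads, linked through N8 and N9, through N7 and N2, and through C4 and C11.

No structure is optimised anew for either level: the geometries are those of B3LYP-D3(BJ)/def2-SVP; two barriers that lie 1.0 kcal/mol or less apart count as too close to call; all barriers here are electronic energies in the gas phase; a barrier means, for both members, the height above the separated molecules.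

The methyl member comes to a barrier of 12.8 kcal/mol at M06-2X/def2-TZVP, the methoxycarbonyloxy member to one of 18.1 kcal/mol; between the two lies a gap of 5.3 kcal/mol, the methyl member being the lower.

At ωB97M-V/def2-TZVP the calculation gives 13.7 kcal/mol for the methyl member and 18.5 kcal/mol for the methoxycarbonyloxy member; the gap is 4.8 kcal/mol, and the lower barrier is the methyl member's.

The change from M06-2X/def2-TZVP to ωB97M-V/def2-TZVP moves the methyl member's barrier by +0.9 kcal/mol and the methoxycarbonyloxy member's by +0.4 kcal/mol: the gap (the methoxycarbonyloxy member's barrier less the methyl member's) goes from +5.3 kcal/mol to +4.8 kcal/mol and so moves by 0.5 kcal/mol.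

Among 319 counted pairs that 277 reactions of the class form, barriers move by 0.4 kcal/mol in the median, gaps by 0.2 kcal/mol, each taken without its sign; in eight of ten pairs the gap moves by 0.5 kcal/mol at most; where the gap is called at M06-2X/def2-TZVP, in 208 pairs, the order holds at ωB97M-V/def2-TZVP in 192, turns in none and is too close to call in 16; this pair is among those counted.

Turning to a further pair of the class, what the gap is at M06-2X/def2-TZVP serves as the estimate at ωB97M-V/def2-TZVP, and eight of ten stay within 0.5 kcal/mol of that; a single barrier is another matter: its median move, 0.4 kcal/mol, is at least twice the gap's, 0.2 kcal/mol; what is counted is what the change of level does to a pair's gap, not the error of either level.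

Worked on this pair: a move of 0.5 kcal/mol, within the allowance of 0.5 kcal/mol; the methyl member has the lower barrier at M06-2X/def2-TZVP and at ωB97M-V/def2-TZVP alike: the order holds.

How often such an estimate holds was counted on some computed cases of the class; for further cases it may hold less often.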